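The reactant `C/[CH:6]=[CH:5]/[CH2:4][O:7]/[CH:9]=[CH:2]/[N+](=O)[O-]` is an allyl vinyl ether. O7 links the methylene carbon C4 to the vinylic carbon C9. On the allyl side C4 is joined to C5, C5 is doubly bonded to C6, and C6 bears a methyl group. On the vinyl side C9 is doubly bonded to C2, and C2 bears the nitro group. The two ends of this chain of six atoms are C2 and C6.

In the product `C[C@H:6]([CH:5]=[CH2:4])[C@@H:2]([N+](=O)[O-])[CH:9]=[O:7]` those ends are joined. C2-C6 forms and O7-C4 breaks. C9-O7 rises to a double bond, which gives the aldehyde; C4-C5 rises to a double bond, which gives the terminal vinyl group. C2-C9 drops to a single bond, and C5-C6 drops to a single bond. C2 and C6 become stereocentres, one with the nitro group and one with the methyl group. At the saddle point the reacting atoms form a ring of six atoms, and the located structure is a boat.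

How high does this saddle point lie, and how does the answer depend on the level at which the energy is evaluated? The convention comes before any number: barriers are counted from the reactant at its lowest located minimum; unless something else is named they are given in electronic energy, in the gas phase, at B3LYP-D3(BJ)/def2-SVP. The saddle point and the minima on both sides were optimised at that level, and all other levels are single points on those structures. At the level of the geometries the calculation gives a barrier of 27.4 kcal/mol in electronic energy above the reactant at its lowest located minimum at B3LYP-D3(BJ)/def2-SVP in the gas phase. The rearrangement itself has a -9.9 kcal/mol reaction energy in electronic energy between the separate, relaxed molecules of the two sides at B3LYP-D3(BJ)/def2-SVP in the gas phase.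

The levels that carry the same exchange-correlation name come next. One of them yields a barrier of 30.3 kcal/mol in electronic energy above the reactant at its lowest located minimum at B3LYP/6-31G(d)//B3LYP-D3(BJ)/def2-SVP in the gas phase. As a difference, set against B3LYP-D3(BJ)/def2-SVP, B3LYP/6-31G(d)//B3LYP-D3(BJ)/def2-SVP raises the barrier, counted from the reactant at its lowest located minimum, by 2.9 kcal/mol, both in electronic energy in the gas phase. The triple-zeta single points return a barrier of 26.1 kcal/mol in electronic energy above the reactant at its lowest located minimum at B3LYP-D3(BJ)/def2-TZVP//B3LYP-D3(BJ)/def2-SVP in the gas phase. Here, set against B3LYP-D3(BJ)/def2-SVP, B3LYP-D3(BJ)/def2-TZVP//B3LYP-D3(BJ)/def2-SVP lowers the barrier, counted from the reactant at its lowest located minimum, by 1.3 kcal/mol, both in electronic energy in the gas phase.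

Two further levels remain. The first has a barrier of 30.4 kcal/mol in electronic energy above the reactant at its lowest located minimum at PBE0-D3(BJ)/def2-TZVP//B3LYP-D3(BJ)/def2-SVP in the gas phase, with a -9.0 kcal/mol reaction energy in electronic energy between the separate, relaxed molecules of the two sides at PBE0-D3(BJ)/def2-TZVP//B3LYP-D3(BJ)/def2-SVP in the gas phase. In this case, set against B3LYP-D3(BJ)/def2-SVP, PBE0-D3(BJ)/def2-TZVP//B3LYP-D3(BJ)/def2-SVP raises the barrier, counted from the reactant at its lowest located minimum, by 3.0 kcal/mol, both in electronic energy in the gas phase. For the remaining level, set against B3LYP-D3(BJ)/def2-SVP, ωB97X-D/def2-SVP//B3LYP-D3(BJ)/def2-SVP raises the barrier, counted from the reactant at its lowest located minimum, by 7.4 kcal/mol, both in electronic energy in the gas phase.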